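How high is the barrier in this ring? I turn to the drawing: `CCO[C:6](=O)[CH:2]1[CH2:1][CH2:5][N:3]([C@H:8]2[C@H](O)[C@H](n3ccc(=O)[nH]c3=O)O[C@@H]2CO)[CH2:7][CH2:4]1`. I read the moving part as the ring C1-C5-N3-C7-C4-C2. The step is a piperidine ring leaving its chair. N3 carries a sugar ring through C8, and that sugar also holds a hydroxyl on the carbon bonded to C8 and a pyrimidine base further round. C2 carries an ethyl ester through C6. OrbMol v2, a neural network potential, gave the structures and energies.

Before any calculation, I reason from the ring alone. I take the ordinary climb of a saturated ring out of its chair as my baseline, through a region where several ring torsions are forced toward eclipsing. The nitrogen helps me a little: it has fewer hydrogens to eclipse and it inverts easily, which softens the torsions at C5-N3 and N3-C7, and I set the barrier a little below that of the plain carbocycle. The ester carbon C6 on C2 meets the hydrogens on the carbons flanking N3, and leaving the chair relieves that, which takes something off both the barrier and the end energy. The sugar on N3 must swing against C5 and C7, which adds a little back. Its neighbouring hydroxyl probably reaches for the nitrogen, and if that contact weakens along the path, it costs me a small amount. I settle on a twist-boat some way above the start and a barrier of ordinary size for such a ring.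

Now I walk the calculated path, point by point. The two minima are a chair and a twist-boat. In the chair, C8 on N3 is equatorial and C6 on C2 is axial. In the chair the total pucker of the ring is 0.58 Å, at the transition state 0.61 Å, in the twist-boat 0.81 Å. The total of the bond angles around N3 reads 328° at the transition state, against about 330° in the chair and about 330° in the twist-boat. Barriers start at the start and are given as gas-phase electronic energy, where nothing else is named. The climb costs a barrier of 9.9 kcal/mol in electronic energy, and I also read 9.9 kcal/mol as a free energy barrier after Grimme. Only one starting conformer was followed. The guess for the barrier, 10.0 kcal/mol, lay 0.1 kcal/mol too high. How far above the start does the end lie? The second minimum sits 5.1 kcal/mol above the first in electronic energy. In free energy the end lies at 4.6 kcal/mol against the start. The guess for end minus start, 4.0 kcal/mol, lay 1.1 kcal/mol too low. This is the first leg of a ring inversion; the way on to the other chair was not computed. I count a barrier of 4.8 kcal/mol in electronic energy for the way back. The potential learned from ωB97M-V/def2-TZVPD.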